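The reactant `[H]/N=[C:7]([O:8]C)\[C:5](C)=[N:6]/C` is an open chain in which two carbon-nitrogen double bonds stand on neighbouring carbons. C7 carries the methoxy oxygen O8 and an imine nitrogen that bears a hydrogen. C5 carries a methyl group and is doubly bonded to N6, which bears a methyl group of its own. In the product `[H]/N=[C:7]1\[N:6](C)[C:5]1(C)[O:8]C` the atoms C5, N6 and C7 make up a three-membered ring, the methoxy group stands on C5, and the imine nitrogen with its hydrogen remains outside the ring on C7.

Setting the two drawings side by side gives the list of changes. C7-N6 forms and closes the ring. C5-O8 forms, and C7-O8 breaks, so the methoxy group changes its carbon. C5-N6 drops to a single bond. The four reacting atoms C5, N6, C7 and O8 form a ring of four atoms at the transition state.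

What would one expect from the structures alone? The forecaster reasoned that building a small ring with a double bond attached to a ring carbon should be costly. It reasoned further that the conjugation between the two carbon-nitrogen double bonds would be given up. The forecaster pictured the oxygen held weakly by both carbons at once, and it thought that the oxygen lone pairs would offset this only in part. The methyl groups on C5 and N6 were expected to help through mild donation only. For the geometry, the forecaster argued that the bond from oxygen to C7 should have to stretch considerably before the oxygen could reach C5. It therefore expected the breaking bond to have given up the greater share of its bond order while the forming bond would have picked up a small share.

At the saddle point the calculation gives lengths of 2.36 Å for C7-N6 and 1.76 Å for C5-O8 and 2.10 Å for C7-O8 at the transition state. For the forming carbon-oxygen bond, the forecast of 2.05 Å for C5-O8 came out 0.29 Å too long. For the breaking one, the forecast of 1.92 Å for C7-O8 came out 0.18 Å too short.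

How far has each bond come? In what follows, bond orders are Wiberg bond orders in the IAO basis and charges are IAO charges, at B3LYP-D3(BJ)/def2-SVP on the data set's geometries. For the two bonds to oxygen, C7-O8 stands at 80% of its change in bond order at the transition state, and C5-O8 stands at 48% of its change in bond order. On which of the two is further along: the blind forecast that C7-O8 would be further along than C5-O8 at the transition state holds: C7-O8 is further along than C5-O8 at the transition state. For the ring-closing bond, C7-N6 stands at 20% of its change in bond order at the transition state, and at the transition state, C5-O8 is further along than C7-N6. The former double bond appears as C5-N6 with a bond order of 1.52 at the transition state. Over the whole set, the three forming and breaking bonds have made 49% of their change in bond order on average, and the saddle point is central. Where does the charge sit among the four reacting atoms? The calculation finds O8 with a charge of -0.50 e at the transition state and N6 with a charge of -0.37 e, beside C7 with a charge of 0.26 e and C5 with a charge of 0.28 e.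

The remaining questions concern energy, and here energies are given in electronic energy at B3LYP-D3/TZVP in the gas phase, unless something else is named, and a barrier is counted from the reactant as the data set optimised it on its own. The energies are the RGD1 data set's own, at B3LYP-D3/TZVP; the set assigned the saddle point to this reaction with a trained classifier and reports no path followed from it at a DFT level; bond orders and charges are ours, at B3LYP-D3(BJ)/def2-SVP on the data set's geometries. For the forward direction the calculation gives a barrier of 75.7 kcal/mol in electronic energy at B3LYP-D3/TZVP in the gas phase (above the reactant as the data set optimised it on its own). On this height, the blind forecast of 50.0 kcal/mol for the barrier in electronic energy at B3LYP-D3/TZVP in the gas phase (above the reactant as the data set optimised it on its own) came out 25.7 kcal/mol too low. Comparing the two sides, the calculation gives a reaction energy of 28.0 kcal/mol in electronic energy at B3LYP-D3/TZVP in the gas phase (between the molecules of the two sides, each as the data set optimised it on its own). The way back from the three-membered ring to the open chain has a reverse barrier of 47.7 kcal/mol in electronic energy at B3LYP-D3/TZVP in the gas phase (above the product as the data set optimised it on its own).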